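`FC(F)(F)O[C:2]1=[CH:7][C:9](=[O:3])[C:8](=[O:10])[O:6]1`

Two bonds have to break, O6-C8 and C8-C9, in `FC(F)(F)O[C:2]1=[CH:7][C:9](=[O:3])[C:8](=[O:10])[O:6]1>>FC(F)(F)O[C:2]([CH:7]=[C:9]=[O:3])=[O:6].[C-:8]#[O+:10]`. As drawn, from left to right, this step is a loss of carbon monoxide from a furan-2,3-dione to an alpha-oxoketene.

Left side, one molecule: `[O:3]=[C:9]1[CH:7]=[C:2](OC(F)(F)F)[O:6][C:8]1=[O:10]`, a five-membered ring of O6, C2, C7, C9 and C8. C2 and C7 share the ring's carbon-carbon double bond. C2 is also bonded to O6 and carries the trifluoromethoxy group through that group's oxygen. C7 bears one hydrogen. C9 and C8 are neighbouring carbonyl carbons: C9 holds O3, C8 holds O10, and C8 closes the ring at O6. Cutting O6-C8 and C8-C9 takes C8 and O10 out of the ring as a unit. No new bond joins atoms that were apart. Right side, two molecules. One is `[C-:8]#[O+:10]`, carbon monoxide, with a triple bond drawn between C8 and O10, a formal negative charge on C8 and a formal positive charge on O10. The other is the open chain `[O:3]=[C:9]=[CH:7][C:2](=[O:6])OC(F)(F)F`. In it, O6-C2 rises to a double bond, and C2 is a carbonyl carbon. C7-C2 drops to a single bond. C9-C7 rises to a double bond, and C9, the ketene end of the chain, has two double bonds, one to C7 and one to O3.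

All energies are electronic energies in the gas phase; each reaction energy is taken between the separate, relaxed molecules of the two sides; the geometries come from B3LYP-D3(BJ)/def2-SVP and stay the same at both levels. This step's reaction energy is 6.3 kcal/mol at B3LYP-D3(BJ)/def2-SVP and -0.4 kcal/mol at ωB97M-V/def2-TZVP; that is a shift of -6.7 kcal/mol; the reaction energy's sign turns between the two levels. In this class, with 350 steps counted, the same change of level shifts the reaction energy by -8.0 kcal/mol in the median, by -8.7 kcal/mol to -6.3 kcal/mol in eight of ten; among those counted, this step lies inside that span. With a further step of this class in hand, take 8.0 kcal/mol off the value at B3LYP-D3(BJ)/def2-SVP, and the result estimates its reaction energy at ωB97M-V/def2-TZVP; the margin is 1.7 kcal/mol, that span's farthest reach from its median; what the margin covers is the shift's spread among the counted steps, not the error of either level. On this step: 6.3 kcal/mol less 8.0 kcal/mol gives -1.7 kcal/mol, where ωB97M-V/def2-TZVP gives -0.4 kcal/mol; the difference, 1.3 kcal/mol, is inside the margin.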